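`FC(F)[CH2:6][OH:1].FC(F)(F)c1cccc([N:9]=[CH2:7])c1`

In the alcohol, C6 carries a difluoromethyl group, the oxygen O1 and H6, and O1 carries H1. In the imine, a methylene end at C7 is double-bonded to N9, and N9 stands on an aryl ring that also bears a trifluoromethyl group. The whole step is drawn as `FC(F)[CH2:6][OH:1].FC(F)(F)c1cccc([N:9]=[CH2:7])c1>>FC(F)[CH:6]=[O:1].FC(F)(F)c1cccc([NH:9][CH3:7])c1`.

The step drawn here, read from left to right, is an uncatalysed transfer of two hydrogens from an alcohol to an imine.

H6-C6 and O1-H1 break, while H6-C7 and H1-N9 form. C6-O1 rises to a double bond, and C7-N9 drops to a single bond.

What should such a step cost? The forecaster reasoned that moving a hydride and a proton with no metal or acid would be intrinsically costly. It reasoned that the difluoromethyl group would pull electron density from C6 and make H6 less willing to leave. The forecaster expected the electrophilic C7 to offset part of that cost. The forecaster thought the proton move from O1 to N9 would help as well.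

And the balance of the two sides? Taking hydrogen from the alcohol should cost energy. The forecaster reasoned that the two fluorines would make that cost greater. Saturating the imine should release energy. The forecaster concluded that the two halves would nearly cancel and leave the step on the exothermic side.

How high is the climb, then? Unless something else is named, barriers are counted from the separated molecules and given in electronic energy, in the gas phase, at ωB97M-V/def2-TZVP//B3LYP-D3(BJ)/def2-SVP. The calculation arrives at a barrier of 28.3 kcal/mol in electronic energy above the separated molecules at ωB97M-V/def2-TZVP//B3LYP-D3(BJ)/def2-SVP in the gas phase. On that height, the blind forecast of 33.0 kcal/mol for the barrier in electronic energy above the separated molecules at ωB97M-V/def2-TZVP//B3LYP-D3(BJ)/def2-SVP in the gas phase lies 4.7 kcal/mol over the calculated value.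

What happens to this number in other kinds of energy? Next comes a barrier of 26.3 kcal/mol in electronic energy with zero-point energy above the separated molecules at ωB97M-V/def2-TZVP//B3LYP-D3(BJ)/def2-SVP in the gas phase. The enthalpy of activation is the heat content of the saddle point minus that of the separated molecules, with thermal motion and the pressure-volume term included. The saddle point then shows a barrier of 25.7 kcal/mol in enthalpy above the separated molecules at ωB97M-V/def2-TZVP//B3LYP-D3(BJ)/def2-SVP in the gas phase. The next entry is a barrier of 38.3 kcal/mol in free energy (harmonic, 1 atm) above the separated molecules at ωB97M-V/def2-TZVP//B3LYP-D3(BJ)/def2-SVP in the gas phase. A treatment of the low modes brings a barrier of 39.9 kcal/mol in free energy (low modes after Grimme, 1 atm) above the separated molecules at ωB97M-V/def2-TZVP//B3LYP-D3(BJ)/def2-SVP in the gas phase. The same treatment in another standard state brings a barrier of 38.0 kcal/mol in free energy (low modes after Grimme, 1 M) above the separated molecules at ωB97M-V/def2-TZVP//B3LYP-D3(BJ)/def2-SVP in the gas phase.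

What do other levels give on the same geometries? With the saddle point and the minima on both sides kept as optimised at B3LYP-D3(BJ)/def2-SVP, the barrier in electronic energy above the separated molecules in the gas phase comes to 16.0 kcal/mol at B3LYP-D3(BJ)/def2-SVP, 28.4 kcal/mol at M06-2X/6-311+G(d,p), 28.8 kcal/mol at M06-2X/def2-TZVP, 20.7 kcal/mol at PBE0-D3(BJ)/def2-TZVP and 28.3 kcal/mol at ωB97M-V/def2-TZVP.

And the medium? At B3LYP-D3(BJ)/def2-SVP, in electronic energy, a conductor-like polarizable continuum model of acetonitrile in place of the gas phase raises the barrier, counted from the separated molecules, by 1.1 kcal/mol. Turning to toluene, at B3LYP-D3(BJ)/def2-SVP, in electronic energy, the SMD (solvation model based on density) continuum model of toluene in place of the gas phase moves the barrier, counted from the separated molecules, by 0.2 kcal/mol: the two values count as about the same.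

Where does the step lead? The path closes on a reaction energy that comes to -3.3 kcal/mol in electronic energy between the minima at the two ends of the path at ωB97M-V/def2-TZVP//B3LYP-D3(BJ)/def2-SVP in the gas phase. The blind forecast of -3.0 kcal/mol for the reaction energy in electronic energy between the separate, relaxed molecules of the two sides at ωB97M-V/def2-TZVP//B3LYP-D3(BJ)/def2-SVP in the gas phase lies 0.6 kcal/mol over the calculated value and counts as a hit.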